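`COC[N:1]=[N+:7]=[N-:2].C[C:9](C)=[CH:5][N+](=O)[O-]`

Start with what stays the same in both reactions: the partner `C[C:9](C)=[CH:5][N+](=O)[O-]`, with its nitro group on C5 and two methyl groups on C9, and the azide chain of three nitrogens, N1, N7 and N2. Here is the methoxymethyl member as drawn: `COC[N:1]=[N+:7]=[N-:2].C[C:9](C)=[CH:5][N+](=O)[O-]>>COC[N:1]1[N:7]=[N:2][C:9](C)(C)[C@H:5]1[N+](=O)[O-]`. And here is the methylsulfonyl member: `CS(=O)(=O)[N:1]=[N+:7]=[N-:2].C[C:9](C)=[CH:5][N+](=O)[O-]>>CS(=O)(=O)[N:1]1[N:7]=[N:2][C:9](C)(C)[C@H:5]1[N+](=O)[O-]`. In each, two bonds form, N1-C5 and N2-C9, and a ring of five atoms closes.

What is changed? The group on N1. You will see that it sits directly on an atom that gains a bond, while N2, the other nitrogen that gains one, stands at the opposite end of the chain. Two questions are open. What does this change of group do to the barrier? And what happens to each new bond at the transition state?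

What follows is electronic energy at ωB97M-V/def2-TZVP on geometries from B3LYP-D3(BJ)/def2-SVP in the gas phase, with each barrier counted from the separated molecules, wherever nothing else is named. For the barrier, from the methylsulfonyl member to the methoxymethyl member the barrier in electronic energy above the separated molecules at ωB97M-V/def2-TZVP//B3LYP-D3(BJ)/def2-SVP in the gas phase goes down by 1.5 kcal/mol, from 23.1 kcal/mol to 21.6 kcal/mol.

Now look at the two transition states. You begin at N1, the atom carrying the changed group. How long is N1-C5 in each member, and how long is the other new bond, N2-C9? Within the methylsulfonyl member, N1-C5 at the transition state of the methylsulfonyl member, 2.09 Å, is longer than N2-C9, 2.02 Å. Within the methoxymethyl member, N1-C5 at the transition state of the methoxymethyl member, 2.09 Å, and N2-C9, 2.07 Å, are about the same.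

Next, hold one bond fixed and cross between the members. Take N2-C9, at the opposite end of the chain: N2-C9 at the transition state of the methylsulfonyl member, 2.02 Å, is shorter than that bond at the transition state of the methoxymethyl member, 2.07 Å.

The bond orders are of Wiberg's kind, in the IAO basis, at B3LYP-D3(BJ)/def2-SVP. How far has each new bond come, then? Here the two members are about the same in the N1-C5 distance, the share of its change in bond order that N1-C5 has made and the share of its change in bond order that N2-C9 has made, all at the transition state.

Where does the step end? You arrive at the closed ring in both members, and the reaction energy in electronic energy between the separate, relaxed molecules of the two sides at ωB97M-V/def2-TZVP//B3LYP-D3(BJ)/def2-SVP in the gas phase for the methoxymethyl member, -35.1 kcal/mol, is lower than that for the methylsulfonyl member, -32.7 kcal/mol.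

What of the method that made the geometries? The barrier in electronic energy above the separated molecules at B3LYP-D3(BJ)/def2-SVP in the gas phase for the methylsulfonyl member, 14.6 kcal/mol, and that for the methoxymethyl member, 15.1 kcal/mol, are about the same.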